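`C[C:4](CO)=[CH2:6].CC(C)[C:1](=[O:2])[O:5][OH:7]>>C[C@:4]1(CO)[CH2:6][O:7]1.CC(C)[C:1]([OH:2])=[O:5]`

`C[C:4](CO)=[CH2:6].Fc1cc(F)cc([C:1](=[O:2])[O:5][OH:7])c1>>C[C@:4]1(CO)[CH2:6][O:7]1.Fc1cc(F)cc([C:1]([OH:2])=[O:5])c1`

The pair shown is made of two reactions of a single class: from left to right as drawn, an epoxidation of an alkene by a peracid (the Prilezhaev reaction) each time.

One group is swapped between the two reactions: the group on C1 is isopropyl in the isopropyl member and 3,5-difluorophenyl in the 3,5-difluorophenyl member. In both members the left-hand side holds two molecules. One is an alkene with a C6-C4 double bond; C4 carries a methyl group and a hydroxymethyl group, and C6 is a methylene end. The other is a peracid: C1 is double-bonded to O2 and single-bonded to O5, and O5 is joined to O7, which bears H7. The right-hand side also holds two molecules, an epoxide and a carboxylic acid. The epoxide has a three-membered ring of C4, C6 and O7, and the acid has the former H7 on O2. Three bonds are new on the right: C6-O7, C4-O7 and H7-O2. Two are gone: O7-H7 and O7-O5. C6-C4 drops to a single bond, C1-O2 drops to a single bond, and O5-C1 rises to a double bond. On the left-hand side the changed group sits directly on C1, an atom whose bonds change, next to O2 and O5, with O7 one atom beyond O5 and with C4 and C6 in the other molecule. On the right-hand side it sits on C1 of the acid, and the epoxide ring is a separate molecule.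

A difference of 1.0 kcal/mol or less is too close to call; above that, the lower reaction energy is the more negative or less positive one; right-hand side less left-hand side, taken between the separate, relaxed molecules of the two sides: that is either member's reaction energy; the structures of reactants and products were optimised once, in the gas phase, and both media use them; the four reaction energies are electronic energies, computed at B3LYP-D3(BJ)/def2-SVP.

In the gas phase the reaction energy of the isopropyl member is -51.9 kcal/mol and that of the 3,5-difluorophenyl member -53.5 kcal/mol, so that the 3,5-difluorophenyl member lies 1.6 kcal/mol lower.

For the reaction energy in a conductor-like polarizable continuum model of acetonitrile the calculation returns -53.1 kcal/mol for the isopropyl member and -55.1 kcal/mol for the 3,5-difluorophenyl member; the difference comes to 2.0 kcal/mol, and the lower value belongs to the 3,5-difluorophenyl member.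

Subtracting the isopropyl member's reaction energy from the 3,5-difluorophenyl member's gives the energy of a formal exchange: the 3,5-difluorophenyl member's reaction forwards, the isopropyl member's backwards.

Putting the conductor-like model of acetonitrile in place of the gas phase shifts the isopropyl member's reaction energy by -1.2 kcal/mol and the 3,5-difluorophenyl member's by -1.6 kcal/mol; the difference was -1.6 kcal/mol and becomes -2.0 kcal/mol: a change of 0.4 kcal/mol.

For this class the count runs over 570 pairs, which draw on 412 reactions: by size, reaction energies shift by 2.7 kcal/mol in the median and differences change by 0.3 kcal/mol; eight in ten differences change by no more than 0.8 kcal/mol; a lower member is named in the gas phase in 314 pairs; in the conductor-like model of acetonitrile that member stays lower in 288, gives way in none, and the call is too close in 26; that count includes this pair.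

For a pair of the class that was not counted, take the difference as it stands in the gas phase and use that value in the conductor-like model of acetonitrile: eight pairs out of ten stay within 0.8 kcal/mol; in 288 of the 314 ranked pairs the lower member stays the same; the 0.3 kcal/mol of a difference compares with 2.7 kcal/mol for a reaction energy on its own: at least double; the 0.8 kcal/mol reflects how the differences scatter, not how accurate the continuum model is.

Carried over unchanged, this pair's difference would be off by 0.4 kcal/mol, within the 0.8 kcal/mol allowed; the 3,5-difluorophenyl member stays the lower member, in the gas phase and in the conductor-like model of acetonitrile.

How often such an estimate holds was counted on some computed cases of the class; for further cases it may hold less often.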